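`c1ccc(C[C@H:5]2[CH:4]=[CH:2][CH2:8]2)cc1>>c1ccc(C/[CH:5]=[CH:4]/[CH:2]=[CH2:8])cc1`

`c1ccc([C@H:5]2[CH:4]=[CH:2][CH2:8]2)nc1>>c1ccc(/[CH:5]=[CH:4]/[CH:2]=[CH2:8])nc1`

The two reactions drawn here belong to one class: read from left to right, each is an electrocyclic ring opening of a cyclobutene.

The single change between these two structures is the group on C5: the benzyl member carries a benzyl group there, and the 2-pyridyl member carries a 2-pyridyl group. Each reactant is a cyclobutene, a ring of four carbons with one double bond. In both, the ring runs from C5 through C4, C2 and C8 and back to C5. C4 and C2 are the alkene carbons, C8 is a methylene, and C5 holds one hydrogen and the group. In both reactions C5-C8 is the one bond that breaks, and none forms. C5-C4 rises to a double bond, C2-C8 rises to a double bond, and C4-C2 drops to a single bond. The changed group stands directly on C5, an atom of the bond that breaks. In the benzyl member a methylene links C5 to a benzene ring. In the 2-pyridyl member C5 is bonded straight to the ring carbon next to the pyridine nitrogen. The products are open-chain dienes with a terminal methylene at C8 and the group still on C5, and the C5-C4 double bond is drawn trans.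

Two barriers that lie 1.0 kcal/mol or less apart count as too close to call; all barriers here are electronic energies in the gas phase; no structure is optimised anew for either level: the geometries are those of B3LYP-D3(BJ)/def2-SVP; both members' barriers are counted from the reactant at its lowest located minimum.

For the benzyl member the barrier at B3LYP-D3(BJ)/def2-SVP is 33.4 kcal/mol, for the 2-pyridyl member it is 28.3 kcal/mol, a gap of 5.1 kcal/mol with the 2-pyridyl member as the lower.

At B3LYP-D3(BJ)/def2-TZVP the calculation gives 31.2 kcal/mol for the benzyl member and 26.1 kcal/mol for the 2-pyridyl member: the 2-pyridyl member has the lower barrier, by 5.1 kcal/mol.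

The change from B3LYP-D3(BJ)/def2-SVP to B3LYP-D3(BJ)/def2-TZVP moves the benzyl member's barrier by -2.2 kcal/mol and the 2-pyridyl member's by -2.2 kcal/mol: taken as the 2-pyridyl member's barrier less the benzyl member's, the gap is -5.1 kcal/mol before the change and after, the same to the tenth.

Among 177 counted pairs that 120 reactions of the class form, by size, the median move is 2.2 kcal/mol for a barrier and 0.1 kcal/mol for a gap, and eight gaps of ten move by 0.4 kcal/mol or less; 110 of the pairs have a gap that is called at B3LYP-D3(BJ)/def2-SVP: at B3LYP-D3(BJ)/def2-TZVP the order is kept in 98 of these, turned round in none and too close to call in 12; the class's count takes in this pair too.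

When a further pair of the class is taken up, take the gap at B3LYP-D3(BJ)/def2-SVP as the estimate of the gap at B3LYP-D3(BJ)/def2-TZVP, usually to within 0.4 kcal/mol; a single barrier is another matter: its median move, 2.2 kcal/mol, is at least twice the gap's, 0.1 kcal/mol; what is counted is what the change of level does to a pair's gap, not the error of either level.

For this pair the gap's move is 0.0 kcal/mol: within the 0.4 kcal/mol that covers eight cases of ten; the pair's order holds: the 2-pyridyl member has the lower barrier at B3LYP-D3(BJ)/def2-SVP and at B3LYP-D3(BJ)/def2-TZVP.

How often such an estimate holds was counted on some computed cases of the class; for further cases it may hold less often.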